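Look at the reaction as drawn, and start with what sits on the reacting atoms: `CC(=O)[N-:6]/[N+:3](C)=[N:5]/C.C[C:7]([N+](=O)[O-])=[CH2:9]>>CC(=O)[N:6]1[N:3](C)[N:5](C)[CH2:9][C@@:7]1(C)[N+](=O)[O-]`. On the left stands `C/[N:5]=[N+:3](\C)[N-:6]C(C)=O`, a chain of three nitrogens. What does each of them carry? N6, at one end, carries an acetyl group, joined through its carbonyl carbon, and the formal negative charge. N5, at the other end, carries a methyl group and is double-bonded to the central N3. N3 carries a methyl group of its own and the formal positive charge. Each nitrogen of the chain therefore bears one carbon substituent.

And the partner? In `[CH2:9]=[C:7](C)[N+](=O)[O-]`, C7 and C9 are joined by a carbon-carbon double bond. C9 is a plain methylene end with two hydrogens. C7 carries a methyl group and a nitro group, the latter joined through its nitrogen, so both substituents of the alkene stand on the same carbon.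

As drawn, from left to right, this step is a 1,3-dipolar cycloaddition of an azimine to an alkene.

Which bonds change? Look at the two ends of the nitrogen chain and the two alkene carbons. N5 bonds to C9, so N5-C9 forms. N6 bonds to C7, so N6-C7 forms. The nitrogen with the methyl group thus meets the methylene end, and the nitrogen with the acetyl group meets the carbon bearing methyl and nitro. Meanwhile N5-N3 drops to a single bond, and C9-C7 drops to a single bond. What do you get? You get `CC(=O)[N:6]1[N:3](C)[N:5](C)[CH2:9][C@@:7]1(C)[N+](=O)[O-]`, a five-membered ring of three nitrogens and two carbons. Walk around it: N6, N3, N5, C9, C7, and back to N6.

What has become of the groups? N6 still bears the acetyl group, and N3 and N5 still bear their methyl groups. C9 still has its two hydrogens. C7 now has four substituents: N6, C9, the methyl group and the nitro group. It is drawn with one definite configuration. The formal charges of the nitrogen chain are gone from the drawing, and the nitro group keeps its own pair. The transition state of this path has the endo shape. Now ask how far the two new bonds have come at the saddle point, and where that places this step among its kind.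

At B3LYP-D3(BJ)/def2-SVP in the gas phase: electronic energies, counted from the complex of the two partners; a bond's progress is the share made of its change in Wiberg bond order between the path's two ends. This step's barrier is 9.5 kcal/mol and its reaction energy -24.4 kcal/mol. The saddle point has N5-C9 at 1.87 Å (bond order 0.52) and N6-C7 at 2.47 Å (bond order 0.16). At the saddle point the two forming bonds have come 33% of their way on the mean; its class, 212 steps computed alike, has a median of 38%, with eight of ten from 34% to 42%: this step lies at the lower edge of that span, within a point of its end. Up to a reaction energy of -29.1 kcal/mol, their median, these steps make up the more downhill half, with saddle points at a median of 37%; the other half at 39%: in this class the bonds have come less far at the saddle points of the more downhill steps; this step is of the less downhill half. Three classes, computed alike and ordered by their median reaction energies, each with that median and, behind it, the median of how far the bonds have come at its saddle points: 99 steps of the kind a gas-phase shift of a hydrogen from oxygen to silicon within the Lewis adduct of a silylene with a single water or alcohol molecule, the second half of the insertion into the O-H bond: -55.3 kcal/mol, 60%; this step's own class, 212 steps: -29.1 kcal/mol, 38%; 72 steps of the kind a [2,3]-sigmatropic rearrangement of a propargylic sulfenate to an allenyl sulfoxide: +4.1 kcal/mol, 50%. Eight of ten or more of the steps of this step's class keep within 4 points of its median; allow for as much on a next step of the class; less far the more downhill that next step is. At the more reliable ωB97M-V/def2-TZVP the median reaction energy for the [2,3]-sigmatropic rearrangement of a propargylic sulfenate to an allenyl sulfoxide would be about -4 kcal/mol in place of +4.1 kcal/mol, so over half of the steps counted for it are downhill, not uphill.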